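`Brc1ccc([S@:6]([S:2][CH3:1])=[O:9])cc1>>[CH2:1]=[S:2].Brc1ccc([S:6][OH:9])cc1`

`CCC[S@@:6](=[O:9])[S:2][CH3:1]>>CCC[S:6][OH:9].[S:2]=[CH2:1]`

Read from left to right, both reactions drawn here are of one class: each is a syn elimination of a thiosulfinate over five centres, giving a thiocarbonyl compound and a sulfenic acid.

One group is swapped between the two structures, and it is the group on S6: the 4-bromophenyl member carries a benzene ring there, with bromine at the ring position opposite S6, and the propyl member carries a straight chain of three carbons. Each molecule is a thiosulfinate with the same working end. S6 is double-bonded to O9 and single-bonded to S2, and S2 carries the methyl carbon C1, with H1 as one of its hydrogens. Both reactions make the same bond changes: the H1-C1 bond breaks, the H1-O9 bond forms and the S2-S6 bond breaks, while C1-S2 rises to a double bond and S6-O9 drops to a single bond. The swapped group is bonded directly to S6, an atom that gives up its bond to S2, and it stays on S6 throughout. Each reaction gives two products. One is the thiocarbonyl compound built from C1 and S2, identical for both members. The other is the sulfenic acid, in which S6 holds the swapped group and is bonded to O9, and O9 carries the former H1.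

Every barrier below is an electronic energy in the gas phase; two barriers that lie 1.0 kcal/mol or less apart count as too close to call; a barrier means, for both members, the height above the reactant at its lowest located minimum; one set of geometries, from B3LYP-D3(BJ)/def2-SVP, serves both levels.

The 4-bromophenyl member's barrier stands at 18.3 kcal/mol and the propyl member's at 17.7 kcal/mol at B3LYP-D3(BJ)/def2-SVP; at 0.6 kcal/mol apart the two are too close to call.

The 4-bromophenyl member comes to a barrier of 29.9 kcal/mol at ωB97M-V/def2-TZVP, the propyl member to one of 27.8 kcal/mol; the propyl member's is the lower by 2.1 kcal/mol.

Set against B3LYP-D3(BJ)/def2-SVP, ωB97M-V/def2-TZVP moves the 4-bromophenyl member's barrier by +11.6 kcal/mol and the propyl member's by +10.1 kcal/mol; the propyl member's barrier less the 4-bromophenyl member's makes a gap of -0.6 kcal/mol before the change and of -2.1 kcal/mol after, a move of 1.5 kcal/mol.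

Across 87 counted pairs of 71 reactions in this class, 11.2 kcal/mol is the median size of a barrier's move and 0.7 kcal/mol that of a gap's; eight of ten gaps move by 1.3 kcal/mol or less; of the 39 pairs whose gap is called at B3LYP-D3(BJ)/def2-SVP, the order at ωB97M-V/def2-TZVP is the same in 30, the reverse in 1 and too close to call in 8; this pair is one of those counted.

When a further pair of the class is taken up, the estimate of the gap at ωB97M-V/def2-TZVP is the gap at B3LYP-D3(BJ)/def2-SVP, to within 1.3 kcal/mol in eight cases of ten; a barrier by itself moves by 11.2 kcal/mol in the median, at least twice as far as a gap (0.7 kcal/mol); how true either level is lies outside these numbers.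

This pair's gap moves by 1.5 kcal/mol, beyond the allowance of 1.3 kcal/mol; too close to call at B3LYP-D3(BJ)/def2-SVP, the pair's order is called at ωB97M-V/def2-TZVP: the propyl member has the lower barrier.

How often such an estimate holds was counted on some computed cases of the class; for further cases it may hold less often.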